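The two partners can be read directly from the drawing. In the nitrile oxide `[O-:4][N+:2]#[C:6]Cl`, C6 carries a chlorine and is triply bonded to N2. N2 bears the formal positive charge, and O4, bonded to N2, bears the formal negative charge. In the alkene `[CH2:8]=[C:9](Cl)C(=O)OC`, C9 carries a chlorine and a methyl ester group, while C8 at the other end of the double bond is a bare methylene. The two ends of one partner can meet the two ends of the other in two ways, and each way closes a ring of five atoms.

On the substituted carbon at carbon path, `Cl[C:6]#[N+:2][O-:4].COC(=O)[C:9](Cl)=[CH2:8]>>COC(=O)[C@@:9]1(Cl)[C:6](Cl)=[N:2][O:4][CH2:8]1`, C6-C9 and O4-C8 form. C9 ends up bonded to C6, and the two carbons that bear chlorine become neighbours in the ring. On the substituted carbon at oxygen path, `Cl[C:6]#[N+:2][O-:4].COC(=O)[C:9](Cl)=[CH2:8]>>COC(=O)[C@:9]1(Cl)[O:4][N:2]=[C:6](Cl)[CH2:8]1`, C6-C8 and O4-C9 form. Here C8 stands between C6 and C9 in the ring, and O4 is bonded to C9. On both paths C8-C9 drops to a single bond, and C6-N2, drawn triple in the reactant, is drawn double in the product.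

The forecaster thought that the ester group on C9 would withdraw electron density through conjugation. It reasoned that C8 would then be the carbon most willing to accept a new bond from the nucleophilic end of the dipole, but it mistook C6 for this end, which in a nitrile oxide is the oxygen. On that mistaken premise, the matching should send C6 toward C8 and leave O4 to close onto C9. The forecaster argued that a forming bond between C6 and C9 would bring two substituted carbons close at the short distance of a new carbon-carbon bond. An oxygen should reach C9 from a longer distance, and it would bring a smaller group. The forecaster expected that the substituted carbon at oxygen path would have the lower barrier. The forecaster guessed a value for the gap between the two barriers.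

Now the energies, where barriers are counted from the separated molecules; unless something else is named they are given in electronic energy, in the gas phase, at ωB97M-V/def2-TZVP//B3LYP-D3(BJ)/def2-SVP. The blind forecast that the substituted carbon at oxygen path would have the lower barrier holds: the barrier in electronic energy above the separated molecules at ωB97M-V/def2-TZVP//B3LYP-D3(BJ)/def2-SVP in the gas phase on the substituted carbon at carbon path, 9.4 kcal/mol, is higher than that on the substituted carbon at oxygen path, 7.2 kcal/mol. As for the size of the gap, the blind forecast of 3.0 kcal/mol for the gap by which the substituted carbon at oxygen path would lie below the other, both barriers taken in electronic energy above the separated molecules at ωB97M-V/def2-TZVP//B3LYP-D3(BJ)/def2-SVP in the gas phase, came out 0.8 kcal/mol too large, which counts as a hit.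

Each path can now be followed to its transition state. In both transition states the ester carbonyl group is s-cis to the reacting C8-C9 double bond, and in each the reacting atoms form a ring of five atoms. For the new bonds, by bond order is meant the Wiberg bond order in the IAO basis, at B3LYP-D3(BJ)/def2-SVP. How far have the new bonds come? C6-C9 stands at 24% of its change in bond order at the transition state of the substituted carbon at carbon path, and O4-C8 stands at 28% of its change in bond order. O4-C8 and C6-C9 are about equally far along at the transition state of the substituted carbon at carbon path. Turning to the rival path, C6-C8 stands at 27% of its change in bond order at the transition state of the substituted carbon at oxygen path, and O4-C9 stands at 14% of its change in bond order.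

The two barriers can now be set against each other. The substituted carbon at oxygen path is favoured over the substituted carbon at carbon path, of the paths computed, and the barrier in electronic energy above the separated molecules at ωB97M-V/def2-TZVP//B3LYP-D3(BJ)/def2-SVP in the gas phase of the substituted carbon at carbon path lies 2.2 kcal/mol above that of the substituted carbon at oxygen path. The two rings also differ as products: the reaction energy in electronic energy between the separate, relaxed molecules of the two sides at ωB97M-V/def2-TZVP//B3LYP-D3(BJ)/def2-SVP in the gas phase on the substituted carbon at oxygen path, -60.2 kcal/mol, is lower than that on the substituted carbon at carbon path, -54.6 kcal/mol.

What sets the two saddle points apart? On their place along the path, the transition state is early in both paths. On the reach of the forming bonds, the mean share of their change in bond order that the two forming bonds have made at the transition state of the substituted carbon at carbon path, 26%, is larger than that at the transition state of the substituted carbon at oxygen path, 20%. The balance between the two bonds of each pair is a separate question, and there the synchronicity at the transition state of the substituted carbon at carbon path, 0.93, is larger than that at the transition state of the substituted carbon at oxygen path, 0.66. A final pair of barriers remains: the barrier in electronic energy above the separated molecules at B3LYP-D3(BJ)/def2-SVP in the gas phase on the substituted carbon at carbon path, 4.6 kcal/mol, is higher than that on the substituted carbon at oxygen path, 1.8 kcal/mol.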